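`Cl[C:7]1=[CH:1][CH:3]=[CH:8]C1.C1COC([CH:2]=[O:4])O1`

The question is what the group on C7 does to the barrier when an aldehyde adds across a five-membered diene. The diene `Cl[C:7]1=[CH:1][CH:3]=[CH:8]C1` carries chlorine on C7, and the diene `C[C:7]1=[CH:1][CH:3]=[CH:8]C1` carries a methyl group on the same atom. The partner in both reactions is the aldehyde `C1COC([CH:2]=[O:4])O1`, whose C2 bears a five-membered ring with two oxygens. The chloro reaction as drawn is `Cl[C:7]1=[CH:1][CH:3]=[CH:8]C1.C1COC([CH:2]=[O:4])O1>>Cl[C@@:7]12C[C@@H:8]([CH:3]=[CH:1]1)[C@H:2](C1OCCO1)[O:4]2`. Two bonds form, C8-C2 and C7-O4. The varied group thus stands directly on an atom that gains a bond, while C8, at the other end of the diene, carries no group.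

From the structures the forecaster expected methyl to be a clean donor that would push up the diene's highest filled orbital. It reasoned that the methyl group would also enlarge the orbital lobe at C8, where the carbonyl carbon C2 should bond. The forecaster judged chlorine to be ambiguous. Its lone pairs could help at the transition state, but its inductive pull should lower the diene's filled orbital. The forecaster concluded that the inductive pull would outweigh the lone-pair help. It expected the methyl member to have the lower barrier, and it reasoned that the partial cancelling of the two chlorine effects would limit the gap.

The setting, unless another is named: electronic energy, ωB97M-V/def2-TZVP//B3LYP-D3(BJ)/def2-SVP, the gas phase, with a barrier measured from the separated molecules. The members are compared by their exo transition states, and the endo ones are left out. As to the ranking of the pair, the blind forecast that the methyl member would have the lower barrier holds: the barrier in electronic energy above the separated molecules at ωB97M-V/def2-TZVP//B3LYP-D3(BJ)/def2-SVP in the gas phase for the methyl member, 11.7 kcal/mol, is lower than that for the chloro member, 14.2 kcal/mol. The blind forecast of 1.5 kcal/mol for the gap by which the methyl member would lie below the other, both barriers taken in electronic energy above the separated molecules at ωB97M-V/def2-TZVP//B3LYP-D3(BJ)/def2-SVP in the gas phase, came out 1.0 kcal/mol too small, which counts as a hit. In the calculation, the barrier in electronic energy above the separated molecules at ωB97M-V/def2-TZVP//B3LYP-D3(BJ)/def2-SVP in the gas phase of the chloro member lies 2.5 kcal/mol above that of the methyl member.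

Now the transition states. Bond orders are Wiberg bond orders in the IAO basis and charges are IAO charges, at B3LYP-D3(BJ)/def2-SVP. At the transition state of the methyl member, C8-C2 is further along than C7-O4, and at the transition state of the chloro member, C7-O4 is less advanced than C8-C2. Setting the two members side by side, the two members are about the same in the share of its change in bond order that C8-C2 has made, the share of its change in bond order that C7-O4 has made, the charge on C8, the charge on C2 and the charge on O4, all at the transition state. Turning to C7 itself, the charge on C7 at the transition state of the chloro member, 0.10 e, is more negative than that at the transition state of the methyl member, 0.16 e. As for the position along the path, the transition state is central in both members.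

At the end of the step, the reaction energy in electronic energy between the separate, relaxed molecules of the two sides at ωB97M-V/def2-TZVP//B3LYP-D3(BJ)/def2-SVP in the gas phase for the methyl member, -19.1 kcal/mol, and that for the chloro member, -18.5 kcal/mol, are about the same. Last, the barrier in electronic energy above the separated molecules at B3LYP-D3(BJ)/def2-SVP in the gas phase for the chloro member, 9.0 kcal/mol, is higher than that for the methyl member, 6.9 kcal/mol.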